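Start with the groups on the reacting atoms in this drawing: `CC(C)O[C@@H:3]1[CH2:8][C:1](=O)[CH2:6]1>>CC(C)O[CH:3]=[CH2:6].O=[C:1]=[CH2:8]`. C1 is the carbonyl carbon, C3 bears the isopropoxy group through its oxygen, and C6 and C8 are methylene carbons. The step drawn here, read from left to right, is a [2+2] cycloreversion of a cyclobutanone to a ketene and an alkene. What stands on the left? One molecule: a four-membered ring of carbons with a ketone in it and an ether oxygen on the ring carbon opposite. Which bonds are gone on the right? C8-C3 and C6-C1 break. What is new? C8-C1 rises to a double bond, and C3-C6 rises to a double bond. Which molecules do you get? The ketene `[CH2:8]=[C:1]=O` has C1 doubly bonded to both its oxygen and C8, and C8 is its methylene end. The alkene `[CH2:6]=[CH:3]OC(C)C` is isopropyl vinyl ether: its oxygen stands directly on C3, and C6 is its methylene end.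

Both reaction energies are taken between the separate, relaxed molecules of the two sides, the reactant side's energy being taken off the product side's; the geometries, the harmonic frequencies and the energies all come from one level, B3LYP-D3(BJ)/def2-SVP in the gas phase; in this class one molecule becomes two. This step's reaction energy: 23.0 kcal/mol in electronic energy, 18.8 kcal/mol with zero-point energy; the correction is -4.2 kcal/mol. Zero-point energy is what vibrations hold even at absolute zero; where one molecule splits, some of its vibrations turn into translation and rotation of the two parts, which takes from the product side's zero-point energy. Across all classes, over 8,144 computed steps in which one molecule becomes two (none larger than 24 non-hydrogen atoms), the median correction is -3.8 kcal/mol, four in five from -5.0 kcal/mol to -2.4 kcal/mol; for any such step of a class not counted here: take 3.8 kcal/mol off its electronic reaction energy; margin 1.4 kcal/mol. The 53 steps counted for this class have their median correction at -4.6 kcal/mol, and four in five of the corrections lie between -5.0 kcal/mol and -4.4 kcal/mol; this step's own correction lies over that range. The class's rule gives a further step's reaction energy with zero-point energy as its electronic reaction energy less 4.6 kcal/mol, give or take 0.4 kcal/mol, that range's farthest reach from its median; such a margin covers the correction alone and says nothing of how accurate either reaction energy is. Worked on this step, the rule by the count of molecules gives 19.2 kcal/mol; computed: 18.8 kcal/mol; 0.4 kcal/mol apart, inside the count's margin of 1.4 kcal/mol. Worked with the class's median, 23.0 kcal/mol less 4.6 kcal/mol comes to 18.4 kcal/mol, 0.4 kcal/mol from the computed 18.8 kcal/mol, inside the class's margin of 0.4 kcal/mol; here the two rules come equally near; a step beyond the end of the class's range that lies nearer the median can still lie inside the class's margin, which is that range's longer side.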